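`COc1cc2[c:4]([C:10](=[O:3])[O-:8])[n:9][o:7][c:5]2cc1Cl`

Which number is "the barrier" of this step, when a single saddle point can be quoted in several ways?

Let us begin with the molecule, before any energy. A benzene ring is fused to a five-membered ring that holds a nitrogen and an oxygen next to each other. The benzene ring also carries a methoxy group and a chlorine atom. In the five-membered ring, C4 is bonded to N9, N9 to O7, and O7 to C5. C4 bears the carboxylate group, whose carbon is C10 and whose oxygens are O3 and O8, with the formal negative charge drawn on O8.

Here is the step as drawn: `COc1cc2[c:4]([C:10](=[O:3])[O-:8])[n:9][o:7][c:5]2cc1Cl>>COc1cc([C:4]#[N:9])[c:5]([O-:7])cc1Cl.[C:10](=[O:3])=[O:8]`. Two bonds break, C10-C4 and N9-O7. C4 and N9 end as a cyano group, O7 ends as a formally charged oxygen on C5, and C10 leaves with O3 and O8 as carbon dioxide.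

The step drawn here, read from left to right, is a Kemp decarboxylation, in which a 1,2-benzisoxazole-3-carboxylate loses carbon dioxide in one step as the N-O bond breaks.

How high is the saddle point between these two ends, and what does each kind of energy make of that height? Every number below belongs to that one saddle point.

Throughout, energies are given in electronic energy at ωB97M-V/def2-TZVP//B3LYP-D3(BJ)/ma-def2-SVP (with p functions on hydrogen) in a conductor-like polarizable continuum model of acetonitrile, unless something else is named, and a barrier is counted from the reactant at its lowest located minimum; the geometries were optimised in that medium too. We start with the bare electronic energy, where the step has a 29.3 kcal/mol barrier in electronic energy above the reactant at its lowest located minimum at ωB97M-V/def2-TZVP//B3LYP-D3(BJ)/ma-def2-SVP (with p functions on hydrogen) in a conductor-like polarizable continuum model of acetonitrile.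

Zero-point energy is the next kind to bring in, and with it the step has a 26.3 kcal/mol barrier in electronic energy with zero-point energy above the reactant at its lowest located minimum at ωB97M-V/def2-TZVP//B3LYP-D3(BJ)/ma-def2-SVP (with p functions on hydrogen) in a conductor-like polarizable continuum model of acetonitrile. As a shift, going from electronic energy to electronic energy with zero-point energy at B3LYP-D3(BJ)/ma-def2-SVP (with p functions on hydrogen) in a conductor-like polarizable continuum model of acetonitrile lowers the barrier, counted from the reactant at its lowest located minimum, by 3.0 kcal/mol.

Now for enthalpy. The enthalpy of activation is the difference in enthalpy between the saddle point and the reactant. In this kind of energy the step has a 26.9 kcal/mol barrier in enthalpy above the reactant at its lowest located minimum at ωB97M-V/def2-TZVP//B3LYP-D3(BJ)/ma-def2-SVP (with p functions on hydrogen) in a conductor-like polarizable continuum model of acetonitrile. As a shift, going from electronic energy to enthalpy at B3LYP-D3(BJ)/ma-def2-SVP (with p functions on hydrogen) in a conductor-like polarizable continuum model of acetonitrile lowers the barrier, counted from the reactant at its lowest located minimum, by 2.4 kcal/mol.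

Free energy comes next, and the step has a 25.4 kcal/mol barrier in free energy (harmonic, 1 atm) above the reactant at its lowest located minimum at ωB97M-V/def2-TZVP//B3LYP-D3(BJ)/ma-def2-SVP (with p functions on hydrogen) in a conductor-like polarizable continuum model of acetonitrile. As a shift, going from electronic energy to free energy (harmonic, 1 atm) at B3LYP-D3(BJ)/ma-def2-SVP (with p functions on hydrogen) in a conductor-like polarizable continuum model of acetonitrile lowers the barrier, counted from the reactant at its lowest located minimum, by 3.9 kcal/mol.

What happens when the low modes are treated differently? The step then has a 25.7 kcal/mol barrier in free energy (low modes after Grimme, 1 atm) above the reactant at its lowest located minimum at ωB97M-V/def2-TZVP//B3LYP-D3(BJ)/ma-def2-SVP (with p functions on hydrogen) in a conductor-like polarizable continuum model of acetonitrile.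

The standard state is the last setting to change. The harmonic treatment gives a 25.4 kcal/mol barrier in free energy (harmonic, 1 M) above the reactant at its lowest located minimum at ωB97M-V/def2-TZVP//B3LYP-D3(BJ)/ma-def2-SVP (with p functions on hydrogen) in a conductor-like polarizable continuum model of acetonitrile. The treatment of the low modes gives a 25.7 kcal/mol barrier in free energy (low modes after Grimme, 1 M) above the reactant at its lowest located minimum at ωB97M-V/def2-TZVP//B3LYP-D3(BJ)/ma-def2-SVP (with p functions on hydrogen) in a conductor-like polarizable continuum model of acetonitrile.

And where does the step lead? The path shows a reaction energy in electronic energy between the minima at the two ends of the path at B3LYP-D3(BJ)/ma-def2-SVP (with p functions on hydrogen) in a conductor-like polarizable continuum model of acetonitrile that comes to -22.6 kcal/mol. The path also shows a reaction energy in electronic energy between the minima at the two ends of the path at ωB97M-V/def2-TZVP//B3LYP-D3(BJ)/ma-def2-SVP (with p functions on hydrogen) in a conductor-like polarizable continuum model of acetonitrile that comes to -23.5 kcal/mol.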